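`C[C:1](C)(C)[N+:7](C)(N)[O-:9]`

Let us take today's case from the bonds themselves. C1-O9 forms, and C1-N7 breaks. That is the whole list of changes, and you can read it off the two drawings. The reactant is `C[C:1](C)(C)[N+:7](C)(N)[O-:9]`, the product `C[C:1](C)(C)[O:9][N:7](C)N`.

Look at what sits where. C1 is the carbon that carries three methyl groups. In the reactant it is bonded to N7. N7 also carries a methyl group, an amino group and O9, and it is drawn with a positive formal charge, while O9 is drawn with a negative one. In the product C1 is bonded to O9, N7 and O9 are still joined to each other, and the formal charges are gone. So the carbon with its three methyl groups moves from one atom to that atom's direct neighbour.

What is open? You can put three questions. How high is the barrier for this shift? Where on the path does the transition state lie? And which of the two changing bonds has come further there? We leave them open and walk along the path from the reactant end.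

Two conventions before any number appears. For the energies, barriers are counted from the minimum at the reactant end of the path; unless something else is named they are given in electronic energy, in the gas phase, at B3LYP-D3(BJ)/def2-SVP. For the bonds, by bond order is meant the Wiberg bond order in the IAO basis, by charge the IAO charge.

Start near the beginning of the stretch and look at the two distances from C1, one to N7 and one to O9. The calculation finds that at 4% of the stretch of the path in which the bonds change the electronic energy at B3LYP-D3(BJ)/def2-SVP in the gas phase is 44.3 kcal/mol above the minimum at the reactant end of the path, with C1-O9 at 2.19 Å (bond order 0.02), C1-N7 at 1.88 Å (0.68).

Where is the top? In the computed path, the transition state lies at 33% of the stretch of the path in which the bonds change. Look again at the same two distances and their bond orders: at 33% of the stretch of the path in which the bonds change the electronic energy at B3LYP-D3(BJ)/def2-SVP in the gas phase is 56.1 kcal/mol above the minimum at the reactant end of the path, with C1-O9 at 2.06 Å (bond order 0.30), C1-N7 at 2.03 Å (0.35). Is that a saddle point close to one end? Judged by how far the bond changes have come, the transition state is central.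

Now the question about the two bonds at this point. Which has come further? The bond orders say that at the transition state, C1-N7 is further along than C1-O9. You can also ask where each bond passes the midpoint of its own change. On the side of the nitrogen, C1-N7 reaches half of its change at 28% of the stretch of the path in which the bonds change. On the side of the oxygen, C1-O9 reaches half of its change at 47% of that stretch.

Does anything stop on the way, a minimum between the two ends? As to its shape, the path runs in one stage.

That brings you to the height. The top of this path stands for a 56.1 kcal/mol barrier in electronic energy above the minimum at the reactant end of the path at B3LYP-D3(BJ)/def2-SVP in the gas phase. What does a second method make of the same geometries? It returns a 58.4 kcal/mol barrier in electronic energy above the minimum at the reactant end of the path at ωB97M-V/def2-TZVP//B3LYP-D3(BJ)/def2-SVP in the gas phase.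

One place remains, the end of the stretch on the product side. Look once again at C1 and its two partners, and at the energy that is left there: at 100% of the stretch of the path in which the bonds change the electronic energy at B3LYP-D3(BJ)/def2-SVP in the gas phase is 15.3 kcal/mol above the minimum at the reactant end of the path, with C1-O9 at 1.64 Å (bond order 0.83), C1-N7 at 2.23 Å (0.01).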